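`CC(=O)O[CH2:1][CH2:3][O:6][C:5](C(F)(F)F)=[O:8]>>CC(=O)O[CH:1]=[CH2:3].FC(F)(F)[C:5](=[O:6])[OH:8]`

`CC(C)(C)[CH2:1][CH2:3][O:6][C:5](C(F)(F)F)=[O:8]>>CC(C)(C)[CH:1]=[CH2:3].FC(F)(F)[C:5](=[O:6])[OH:8]`

The two reactions drawn here belong to one class: read from left to right, each is an ester pyrolysis (syn elimination of an acid from a carboxylic or carbonic ester).

One swap between the two: the 2-acetoxyethyl member carries an acetoxy group on C1, bonded through its ester oxygen, and the 3,3-dimethylbutyl member carries a tert-butyl group there, bonded through its quaternary carbon. Everything else is shared. Each reactant is a trifluoroacetate ester of a primary alcohol: C3 is a methylene bonded to O6, O6 is bonded to the carbonyl carbon C5, C5 bears the carbonyl oxygen O8 and the trifluoromethyl group, and C1 is the neighbouring methylene, with H1 on it. The bond changes are common to both reactions: H1-O8 forms, H1-C1 breaks, and C3-O6 breaks in the same step. C1-C3 rises to a double bond, O6-C5 rises to a double bond, and C5-O8 drops to a single bond. At the transition state C1, H1, O8, C5, O6 and C3 form a ring of six atoms. Worth keeping in mind: the swapped group sits directly on C1, a reacting atom that gives up a bond. Products: trifluoroacetic acid from both, plus vinyl acetate from the 2-acetoxyethyl member and tert-butylethene from the 3,3-dimethylbutyl member.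

The geometries come from the gas phase for both media; the numbers compared are electronic energies at B3LYP-D3(BJ)/def2-SVP; at 1.0 kcal/mol or less a gap counts as too close to call; a barrier means, for both members, the height above the reactant at its lowest located minimum.

In the gas phase the calculation gives 51.9 kcal/mol for the 2-acetoxyethyl member and 46.7 kcal/mol for the 3,3-dimethylbutyl member: the two lie 5.2 kcal/mol apart, and the 3,3-dimethylbutyl member has the lower barrier.

For the 2-acetoxyethyl member the barrier in a conductor-like polarizable continuum model of toluene is 51.0 kcal/mol, for the 3,3-dimethylbutyl member it is 45.6 kcal/mol; the 3,3-dimethylbutyl member's is the lower by 5.4 kcal/mol.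

The barriers move by -0.9 kcal/mol for the 2-acetoxyethyl member and by -1.1 kcal/mol for the 3,3-dimethylbutyl member between the gas phase and the conductor-like model of toluene; taken as the 3,3-dimethylbutyl member's barrier less the 2-acetoxyethyl member's, the gap is -5.2 kcal/mol in the gas phase and -5.4 kcal/mol in the conductor-like model of toluene, a move of 0.2 kcal/mol.

Over 195 counted pairs, made of 216 reactions of this class, the sizes of the moves have these medians: 0.4 kcal/mol for a barrier, 0.4 kcal/mol for a gap; for eight of ten gaps the move is 0.8 kcal/mol or less; of the 136 pairs whose gap is called in the gas phase, the order in the conductor-like model of toluene is the same in 130, the reverse in none and too close to call in 6; this pair is among those counted.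

With a further pair of the class in view, the gap in the gas phase carries over to the conductor-like model of toluene as it is, within 0.8 kcal/mol in eight cases of ten; a barrier's own median move, 0.4 kcal/mol, does not exceed a gap's 0.4 kcal/mol; how true the continuum model is lies outside these numbers.

With 0.2 kcal/mol, the move of this pair's gap lies within the allowance of 0.8 kcal/mol; the pair's order holds: the 3,3-dimethylbutyl member has the lower barrier in the gas phase and in the conductor-like model of toluene.

How often such an estimate holds was counted on some computed cases of the class; for further cases it may hold less often.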